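What has to happen to the bonds in `C/[N:6]=[CH:2]/[CH:1]=[CH:8]\[O:4][C:5](=O)c1cccc(F)c1>>C[N:6](/[CH:2]=[CH:1]\[CH:8]=[O:4])[C:5](=O)c1cccc(F)c1`, and how far does its barrier depend on the kind of calculation?

N6-C5 has to form and O4-C5 has to break, and both of these bonds belong to the same carbon, C5. The step drawn here, read from left to right, is a 1,5-shift of an acyl group from oxygen to nitrogen. Let us read the reactant along its chain. N6 carries a methyl group and is joined by a double bond to C2. C2 bears one hydrogen and is joined by a single bond to C1, which also bears one hydrogen. C1 is joined by a double bond to C8, and C8 carries one hydrogen and O4. O4 is the single-bonded oxygen of an ester and links C8 to C5. C5 is the carbonyl carbon of that ester, with its own doubly bonded oxygen, and it is attached to a benzene ring that has a fluorine atom meta to the point of attachment. The chain N6, C2, C1, C8, O4 spans five atoms, and the acyl carbon C5 stands on O4 at one end of it and has to reach N6 at the other. In the same step, C8-O4 rises to a double bond, C1-C8 drops to a single bond, C2-C1 rises to a double bond, and N6-C2 drops to a single bond. The product is new at both ends: N6 now bears C5 as an amide nitrogen, and C8 is an aldehyde carbon with O4 as its carbonyl oxygen.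

Counted from the reactant at its lowest located minimum: electronic energies, gas phase, geometries from B3LYP-D3(BJ)/def2-SVP throughout. -4.6 kcal/mol: by so much this step's barrier moves from B3LYP/def2-SVP, 17.0 kcal/mol, to B3LYP-D3(BJ)/def2-SVP, 12.4 kcal/mol. Eight of ten of the 146 steps of its class computed alike show a move between -4.8 kcal/mol and -0.8 kcal/mol, with a median of -3.3 kcal/mol: this step lies inside that span. For a next step computed alike expect the barrier at B3LYP-D3(BJ)/def2-SVP within 2.5 kcal/mol of its barrier at B3LYP/def2-SVP plus the class's median: the sum lay that near in eight of ten or more of the steps counted. With nothing added this step's barriers at B3LYP/def2-SVP and at B3LYP-D3(BJ)/def2-SVP lie 4.6 kcal/mol apart; once the median is added the distance is 1.3 kcal/mol (the sum: 13.7 kcal/mol): within the allowance. This step belongs to the 146 steps counted.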